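Start with what is drawn. The diene `C[C:1](=[CH2:6])[C:9](F)=[CH2:5]` has four carbons in a row, C6, C1, C9 and C5. The two ends, C6 and C5, are plain methylene groups. The inner carbons carry the substituents: a methyl group sits on C1 and a fluorine sits on C9. C6 is the methylene end next to the methyl-bearing carbon, and C5 is the methylene end next to the fluorine-bearing carbon. The partner is formaldehyde, `[CH2:7]=[O:2]`, with carbon C7 and oxygen O2.

The two molecules can join in two orientations, and each gives a six-membered ring with one oxygen in it. On path 2, C5-C7 forms and C6-O2 forms, which gives `C[C:1]1=[C:9](F)[CH2:5][CH2:7][O:2][CH2:6]1`. On path 1, C6-C7 forms and C5-O2 forms, which gives `C[C:1]1=[C:9](F)[CH2:5][O:2][CH2:7][CH2:6]1`. On either path the bond between C1 and C9 rises to a double bond, while C1-C6, C5-C9 and C7-O2 drop to single bonds. The question is which methylene end takes the carbonyl carbon and which takes the oxygen.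

From the structures alone, the forecaster reasoned that the carbon-carbon bond would run in front of the carbon-oxygen bond, so that the orientation should be decided by the diene end that bonds best to C7. The forecaster argued that the lone pairs of fluorine on C9 should feed the diene and make C5 the end that reaches for C7. The forecaster thought that the methyl group on C1 would do the same for C6, but would do it to a smaller degree. It reasoned that bonding at C5 would leave positive character on C6, C1 and C9, where both substituents could support it, but this is probably mistaken for C1 and its methyl group, since an allyl unit carries such charge at its ends, here C6 and C9. On path 1 the forecaster pictured O2 coming in at C5 beside the fluorinated carbon, and it thought that two electronegative atoms so close would be a poor pairing. The forecaster expected that path 2 would have the lower barrier, and it expected a clear but small margin, since both orientations would have some help from a substituent.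

For the figures that follow, energies are given in electronic energy at ωB97M-V/def2-TZVP//B3LYP-D3(BJ)/def2-SVP in the gas phase, unless something else is named, and a barrier is counted from the separated molecules. On the order of the two barriers, the blind forecast that path 2 would have the lower barrier holds: the barrier in electronic energy above the separated molecules at ωB97M-V/def2-TZVP//B3LYP-D3(BJ)/def2-SVP in the gas phase on path 1, 24.6 kcal/mol, is higher than that on path 2, 22.2 kcal/mol. The blind forecast of 2.0 kcal/mol for the gap by which path 2 would lie below the other, both barriers taken in electronic energy above the separated molecules at ωB97M-V/def2-TZVP//B3LYP-D3(BJ)/def2-SVP in the gas phase, came out 0.4 kcal/mol too small, which counts as a hit. Set side by side in the calculation, the barrier in electronic energy above the separated molecules at ωB97M-V/def2-TZVP//B3LYP-D3(BJ)/def2-SVP in the gas phase of path 2 lies 2.4 kcal/mol below that of path 1. Among the orientations examined, path 2 is favoured over path 1, of the paths computed.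

Now the two saddle points themselves. A word on terms: by bond order is meant the Wiberg bond order in the IAO basis, at B3LYP-D3(BJ)/def2-SVP. For the orientation that joins C5 to the carbonyl carbon, C5-C7 has covered 51% of the way to its product bond order at the transition state of path 2, while C6-O2 has covered 31% of the way to its product bond order. For the other orientation, C6-C7 has covered 52% of the way to its product bond order at the transition state of path 1, and C5-O2 has covered 31% of the way to its product bond order. As to how the pair of new bonds compares across the fork, the two paths are about the same in the mean share of their change in bond order that the two forming bonds have made and the synchronicity, all at the transition state. As to where the saddle points sit along the way, the transition state is central in both paths.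

The product side differs as well: the reaction energy in electronic energy between the separate, relaxed molecules of the two sides at ωB97M-V/def2-TZVP//B3LYP-D3(BJ)/def2-SVP in the gas phase on path 1, -31.0 kcal/mol, is higher than that on path 2, -32.2 kcal/mol. With the geometry's own method applied to the energies too, the barrier in electronic energy above the separated molecules at B3LYP-D3(BJ)/def2-SVP in the gas phase on path 1, 18.9 kcal/mol, is higher than that on path 2, 16.6 kcal/mol.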